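`c1cccc(c1)[C@H]([c:6]1[c:3]([O-:7])c(=O)cc(cc1)C(C)C)OCC.C[CH2:9][Br:5]`

The bonds to look at are O7-C9 and C9-Br5, both labelled in the step as drawn: `c1cccc(c1)[C@H]([c:6]1[c:3]([O-:7])c(=O)cc(cc1)C(C)C)OCC.C[CH2:9][Br:5]>>c1(cc[c:6]([C@H](OCC)c2ccccc2)[c:3](c(=O)c1)[O:7][CH2:9]C)C(C)C.[Br-:5]`. O7-C9 forms, and C9-Br5 breaks.

The substrate has a seven-membered ring that carries an isopropyl group. In the substrate O7 stands on C3 and bears the formal negative charge. In the bromoethane C9 is the methylene carbon, bonded to Br5 and to a methyl group. In the products O7 is bonded to both C3 and C9, and the formal negative charge stands on the bromide.

What happens here is an SN2 attack on an alkyl halide by an aryloxide.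

How high is the barrier of this step? Which kind of energy gives that number, and from where is it counted?

For a first number, the scale is gas-phase electronic energy, from the separate molecules, unless noted. The neural network potential OrbMol v2 gave both energies and geometries. The step faces a barrier that comes to 7.7 kcal/mol in electronic energy above the separate molecules. The path started from one initial conformer.

What happens to this number when the kind of energy changes? The next kind here is free energy, with low modes treated after Grimme. In that treatment each vibration's entropy lies between that of a harmonic oscillator and that of a free rotor, the softer the vibration the closer to the rotor, while zero-point energy and enthalpy stay harmonic. The barrier from the separate molecules goes up by 13.0 kcal/mol once free energy (298 K, 1 atm, Grimme's treatment of low modes) takes the place of electronic energy. The step now faces a barrier that comes to 20.7 kcal/mol in free energy above the isolated molecules.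

What about the zero of the count? Two partners offer two zeros: the isolated molecules, and the minimum that substrate and bromoethane form with each other. How far apart do these two zeros lie? Counting from the two partners' complex instead of the separate molecules adds 12.5 kcal/mol to the electronic barrier. The same saddle point shows a barrier that comes to 20.2 kcal/mol in electronic energy above the two partners' complex. Beside it stands a barrier that comes to 20.3 kcal/mol in free energy above the complex of the two partners. The potential mimics ωB97M-V/def2-TZVPD.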